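`C=CC[N+:5](=[CH2:7])[O-:3].C=CC[CH:8]=[CH2:9]>>C=CC[N:5]1[CH2:7][CH2:9][C@H:8](CC=C)[O:3]1`

`C=CC[N+:5](=[CH2:7])[O-:3].C1CC1[CH:8]=[CH2:9]>>C=CC[N:5]1[CH2:7][CH2:9][C@H:8](C2CC2)[O:3]1`

Taken from left to right as drawn, the one reaction is a 1,3-dipolar cycloaddition of a nitrone to an alkene and so is the other.

The single change between the two structures is the group on C8: an allyl group in the allyl member, a cyclopropyl group in the cyclopropyl member. In the allyl member a methylene carbon links C8 to a terminal carbon-carbon double bond; in the cyclopropyl member one carbon of a three-membered ring is bonded directly to C8. Each left-hand side holds two molecules. One is the nitrone common to both members, in which N5 is doubly bonded to C7, singly bonded to O3 and carries an allyl group; N5 bears a positive formal charge and O3 a negative one. The other is the alkene, with C8 doubly bonded to the terminal methylene carbon C9. Each right-hand side holds one molecule, with a five-membered ring of N5, C7, C9, C8 and O3. Two bonds are new there, C7-C9 and O3-C8. C7-N5 drops to a single bond, C9-C8 drops to a single bond, and the formal charges on N5 and O3 are gone. The varied group therefore stands on an atom whose bonds change: on an alkene carbon on the left-hand side, and on the ring carbon bonded to O3 and C9 on the right-hand side.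

Lower means more negative or less positive, and a lower member is named only where the two differ by more than 1.0 kcal/mol; what is compared throughout is the electronic reaction energy at B3LYP-D3(BJ)/def2-SVP; a reaction energy is, for both members, the difference between the separate, relaxed molecules of the two sides, left-hand side subtracted from right-hand side; the four numbers rest on the structures optimised in the gas phase. Taken in the gas phase, the reaction energy is -34.3 kcal/mol in the allyl member's case and -32.2 kcal/mol in the cyclopropyl member's; the difference comes to 2.1 kcal/mol, and the lower value belongs to the allyl member. For the reaction energy in a conductor-like polarizable continuum model of toluene the calculation returns -32.7 kcal/mol for the allyl member and -30.5 kcal/mol for the cyclopropyl member; the allyl member's reaction energy is the lower of the two, by 2.2 kcal/mol. The cyclopropyl member's reaction energy less the allyl member's equals the energy of an exchange on paper, in which the cyclopropyl member's reaction runs forwards and the allyl member's backwards. Between the gas phase and the conductor-like model of toluene the shifts in reaction energy are +1.6 kcal/mol for the allyl member, +1.7 kcal/mol for the cyclopropyl member; the difference was +2.1 kcal/mol and becomes +2.2 kcal/mol: a change of 0.1 kcal/mol. For 286 pairs from 353 reactions of the class, one reaction energy shifts by 2.1 kcal/mol and a pair's difference by 0.4 kcal/mol (median sizes); in eight pairs out of ten the difference changes by 0.7 kcal/mol at most; for the 195 pairs that can be ranked in the gas phase, the ranking in the conductor-like model of toluene is the same in 176, reversed in none and too close to call in 19; this pair is part of that count. Looking ahead to the next pair of this class, carry the difference in the gas phase over unchanged; eight times out of ten the difference in the conductor-like model of toluene lies within 0.7 kcal/mol of that; the ranking is kept in 176 of 195 ranked pairs; the 0.4 kcal/mol of a difference compares with 2.1 kcal/mol for a reaction energy on its own: at least double; the 0.7 kcal/mol reflects how the differences scatter, not how accurate the continuum model is. The rule, applied to this pair, misses by 0.1 kcal/mol, within the 0.7 kcal/mol allowed; the ranking is the same both times: the allyl member lies lower in the gas phase and in the conductor-like model of toluene.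

How often such an estimate holds was counted on some computed cases of the class; for further cases it may hold less often.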